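`C[C:9](=O)[O:1]/[CH:4]=[C:3](/CC#N)[C:6](C)=[O:8]>>C[C:9](=O)[O:8]/[C:6](C)=[C:3](/CC#N)[CH:4]=[O:1]`

`C[Si](C)(C)O/[C:3](=[CH:4]/[O:1][C:9](C)=O)[C:6](C)=[O:8]>>C[Si](C)(C)O/[C:3]([CH:4]=[O:1])=[C:6](\C)[O:8][C:9](C)=O`

As drawn, from left to right, either reaction is a 1,5-shift of an acyl group between the two oxygens of an enol ester of a 1,3-dicarbonyl compound.

The two structures differ in one group, the one on C3: the cyanomethyl member carries a cyanomethyl group there, bound through its methylene carbon, and the trimethylsiloxy member carries a trimethylsiloxy group, bound through its oxygen. Everything else is shared. C3 is double-bonded to C4, a carbon with one hydrogen that bears O1, and O1 carries an acetyl group with C9 as its carbonyl carbon. The other neighbour of C3 is C6, a ketone carbon with a methyl group and the carbonyl oxygen O8. In both reactions the acetyl group passes from O1 to O8: O8-C9 forms and O1-C9 breaks. C3-C4 drops to a single bond, C6-C3 rises to a double bond, C4-O1 rises to a double bond and O8-C6 drops to a single bond. The changed group stands on C3, an atom that neither gains nor loses a bond; C3 lies next to C4 and C6, and two bonds from O1 and from O8. Each product has an aldehyde at C4, with O1 as its oxygen, and an enol acetate at C6, where O8 now holds the acetyl group.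

No structure is optimised anew for the other kind of energy: geometries and harmonic frequencies are those of B3LYP-D3(BJ)/def2-SVP; which barrier is the lower is said only for gaps over 1.0 kcal/mol; the level B3LYP-D3(BJ)/def2-SVP and the gas phase hold for every barrier here; a barrier means, for both members, the height above the reactant at its lowest located minimum; the free energies are for 298.15 K, each molecule taken as an ideal gas at 1 atm.

For the cyanomethyl member the barrier in electronic energy is 18.0 kcal/mol, for the trimethylsiloxy member it is 18.6 kcal/mol; the gap, 0.6 kcal/mol, is too close to call.

In free energy the barrier is 18.7 kcal/mol for the cyanomethyl member and 20.1 kcal/mol for the trimethylsiloxy member; the cyanomethyl member's is the lower by 1.4 kcal/mol.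

Going from electronic energy to free energy, the barrier of the cyanomethyl member moves by +0.7 kcal/mol, that of the trimethylsiloxy member by +1.5 kcal/mol: the gap (the trimethylsiloxy member's barrier less the cyanomethyl member's) goes from +0.6 kcal/mol to +1.4 kcal/mol and so moves by 0.8 kcal/mol.

With 311 pairs of 235 reactions of this class counted, by size, the median move is 0.6 kcal/mol for a barrier and 0.4 kcal/mol for a gap, and eight gaps of ten move by 0.7 kcal/mol or less; among the 175 pairs with a called gap in electronic energy the order is the same in free energy for 148, the other way round for none and too close to call for 27; the count holds this pair too.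

As for a further pair of this class, the gap in free energy is usually found within 0.7 kcal/mol of the gap in electronic energy; the barriers themselves move somewhat further: 0.6 kcal/mol in the median against 0.4 kcal/mol, less than twice as far; these numbers are on the change of the kind of energy alone, not on how true the harmonic treatment is.

This pair's gap moves by 0.8 kcal/mol, beyond the 0.7 kcal/mol that eight of ten keep; in electronic energy the two are too close to call; in free energy the cyanomethyl member has the lower barrier.

How often such an estimate holds was counted on some computed cases of the class; for further cases it may hold less often.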